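`C[Si](C)(C)C[n:5]1[n:9][c:6](C)[o:8][c:3]1=O>>C[Si](C)(C)C[N-:5][N+:9]#[C:6]C.O=[C:3]=[O:8]`

`COC[n:5]1[n:9][c:6](C)[o:8][c:3]1=O>>COC[N-:5][N+:9]#[C:6]C.O=[C:3]=[O:8]`

As drawn, from left to right, either reaction is a loss of carbon dioxide from a 1,3,4-oxadiazol-2(3H)-one to a nitrile imine.

Both reactions share one ring and one change in it. Each reactant holds a five-membered ring of two nitrogens, two carbons and one oxygen, with a methyl group on one ring carbon and a carbonyl oxygen on the other. By the labels, N5 is bonded to N9 and C3, N9 to C6, C6 to O8, and O8 to C3; the methyl group stands on C6 and the carbonyl oxygen on C3. Two ring bonds break, C6-O8 and N5-C3, and no new bond between separate atoms forms as drawn. The ring opens into two molecules. C3 leaves with O8 and its carbonyl oxygen as carbon dioxide, and C3-O8 rises to a double bond. The other product is the chain from the methyl-bearing C6 through N9 to N5, the nitrile imine, drawn with a triple bond C6-N9, a positive charge on N9 and a negative charge on N5. The one group that is changed stands on N5, an atom of the breaking bond N5-C3: the (trimethylsilyl)methyl member carries a methylene carbon with a trimethylsilyl group there, and the methoxymethyl member a methylene carbon with a methoxy group.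

The numbers compared are barriers at B3LYP-D3(BJ)/def2-SVP in the gas phase; a barrier means, for both members, the height above the reactant at its lowest located minimum; no lower barrier is named where the two lie within 1.0 kcal/mol; both kinds of energy are asked on one set of geometries, optimised at B3LYP-D3(BJ)/def2-SVP, with the harmonic frequencies from there; a free energy here means 298.15 K and an ideal gas at 1 atm for every molecule. In electronic energy, the (trimethylsilyl)methyl member has a barrier of 55.0 kcal/mol and the methoxymethyl member one of 52.7 kcal/mol: the two lie 2.3 kcal/mol apart, and the methoxymethyl member has the lower barrier. The (trimethylsilyl)methyl member's barrier stands at 50.6 kcal/mol and the methoxymethyl member's at 48.4 kcal/mol in free energy: the methoxymethyl member has the lower one, by 2.2 kcal/mol. Between electronic energy and free energy the two barriers move by -4.4 kcal/mol (the (trimethylsilyl)methyl member) and -4.3 kcal/mol (the methoxymethyl member); the gap, the methoxymethyl member's barrier less the (trimethylsilyl)methyl member's, goes from -2.3 kcal/mol to -2.2 kcal/mol: a move of 0.1 kcal/mol. With 86 pairs of 41 reactions of this class counted, barriers move by 5.6 kcal/mol in the median, gaps by 0.5 kcal/mol, each taken without its sign; in eight of ten pairs the gap moves by 1.2 kcal/mol at most; the order that is called in electronic energy, in 29 pairs, stands in free energy in 28, is turned round in none and is too close to call in 1; this pair is among those counted. With a further pair of the class in view, the gap in electronic energy stands for the gap in free energy, give or take 1.2 kcal/mol in eight cases of ten; a barrier by itself moves by 5.6 kcal/mol in the median, at least twice as far as a gap (0.5 kcal/mol); these numbers are on the change of the kind of energy alone, not on how true the harmonic treatment is. For this pair the gap's move is 0.1 kcal/mol: within the 1.2 kcal/mol of eight in ten; the order of the two holds, with the methoxymethyl member the lower in electronic energy as in free energy.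

How often such an estimate holds was counted on some computed cases of the class; for further cases it may hold less often.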